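Exam question: in the step `CC(C)/[CH:7]=[S+:8]/[O-:6].C[C:9](C)=[CH:4]C(F)(F)F>>CC(C)[C@H:7]1[S:8][O:6][C:9](C)(C)[C@@H:4]1C(F)(F)F`, which bonds change, and what barrier does its one saddle point give in each setting of the calculation?

The ring of atoms in which the bonds change has five members at the saddle point, read round as C7, S8, O6, C9 and C4, and the shape of this saddle point is exo. Three of these atoms come from `CC(C)/[CH:7]=[S+:8]/[O-:6]`. There C7 carries the isopropyl group and one hydrogen and is drawn with a double bond to S8; S8 bears a formal plus charge, and O6, attached to S8, bears a formal minus charge. So C7 and O6 are the two ends of a three-atom unit with S8 in its centre. The other two atoms come from `C[C:9](C)=[CH:4]C(F)(F)F`, whose double bond joins C9 and C4. C9 carries two methyl groups; C4 carries one hydrogen and the trifluoromethyl group.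

The product `CC(C)[C@H:7]1[S:8][O:6][C:9](C)(C)[C@@H:4]1C(F)(F)F` is a five-membered ring that holds S8 and O6 side by side. Two bonds form: C7-C4 joins the carbon with the isopropyl group to the carbon with the trifluoromethyl group, and O6-C9 joins the oxygen to the carbon with the two methyl groups. C7-S8 drops to a single bond, and C4-C9 drops to a single bond. The formal charges on S8 and O6 are gone in the product, where S8 has two neighbours, C7 and O6. C9 has no hydrogen in the product: its neighbours are two methyl groups, O6 and C4. C7 and C4 each keep their one hydrogen and are drawn as defined stereocentres. All atoms of both molecules stand in the product, and no fragment leaves.

No structure was relaxed in a solvent: each number there rests on single points at the gas-phase geometries and is set against the gas phase; energies are electronic, at B3LYP-D3(BJ)/def2-SVP, the barrier counted from the complex of the two partners; 0.5 kcal/mol or less counts as about the same. The calculation gives a barrier of 15.1 kcal/mol in the gas phase. In acetonitrile the conductor-like model raises the barrier by 0.6 kcal/mol and SMD raises it by 0.5 kcal/mol: the second counts as about the same as in the gas phase. In toluene the conductor-like model raises the barrier by 0.4 kcal/mol and SMD raises it by 0.3 kcal/mol: both count as about the same as in the gas phase. Between the two solvents in the conductor-like model the barrier differs by 0.2 kcal/mol, which counts as about the same. By charge is meant the IAO charge. The labelled atoms are C7 and C4 of the new carbon-carbon bond, O6 and C9 of the new carbon-oxygen bond, and S8 between C7 and O6, and at them C7-C4 and O6-C9 form and C7-S8 and C4-C9 drop to single bonds. At the transition state the labelled atoms bear 0.33 e less charge, signs aside, than at the reactant end of the path. In every 100 steps computed alike whose labelled atoms bear over 0.10 e less charge, signs aside, at the transition state, acetonitrile in the conductor-like model lowers the barrier in 31, raises it in 33 and leaves it about the same in 36: this step belongs to the 33 with the higher barrier; in SMD acetonitrile leaves this step's barrier about the same. Oxidised sulfur needs a larger basis than def2-SVP. With the geometries unchanged, a better level, ωB97M-V/def2-TZVP, gives this step a gas-phase barrier of 22.1 kcal/mol.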